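A: The forecaster saw the structures and the bonds that change, but it saw no number of the calculation. The step as drawn is `C1(c2onc(C(C)C)n2)CCN(c2c(c(N[c:9]3cc(F)c(S(=O)(=O)C)[cH:7][cH:3]3)ncn2)[N+]([O-])=O)CC1.[CH3:5]>>O=S(=O)(C)C1=C(F)C=[C:9]([C@@H:3]([CH:7]1)[CH3:5])Nc1ncnc(c1[N+](=O)[O-])N1CCC(c2onc(n2)C(C)C)CC1`.

B: What kind of step is that?

A: The change drawn is an attack of a small carbon radical at a carbon of a six-membered aromatic ring.

B: Which atoms matter?

A: C5 is the methyl carbon. C3 is a ring carbon bearing hydrogen, bonded to C7 and C9, and C9 carries the amino nitrogen. C3-C5 forms, and in the product C3-C7 and C9-C3 are drawn as single bonds.

B: What did the forecaster reason from?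

A: The forecaster reasoned from methyl addition to a plain benzene ring, and it used that barrier as its reference. It reasoned that the gain of a carbon-carbon sigma bond should outweigh the cost to the ring, and it expected an early transition state.

B: And the substituents?

A: The forecaster argued that the amino nitrogen could stabilise the adjacent spin, but it expected the nitro-substituted pyrimidine ring to reduce this donation. It thought an electron-poor ring should suit the mildly nucleophilic methyl radical. It expected the extended conjugation to lower the barrier a little. It expected the neighbouring amino substituent to add only a small cost. It expected a weak attraction between the partners to help slightly.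

B: What barrier came out of all that?

A: The forecaster concluded that the barrier should lie slightly below that of benzene.

B: And the forming bond?

A: It expected C3-C5 to be long at an early transition state, much longer than the final single bond.

B: Then to the calculation. On what terms?

A: For what comes next, the zero is the isolated molecules, in gas-phase electronic energy. The neural network potential OrbMol v2 yielded both energies and geometries.

B: How high does the barrier lie?

A: The addition faces a 7.4 kcal/mol barrier. The blind forecast of 7.0 kcal/mol for the barrier lies 0.4 kcal/mol under the calculated value. One initial conformer stands behind the barrier.

B: What about the two ring bonds at C3?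

A: The reactant has C3-C7 of length 1.39 Å at the reactant end of the path and C9-C3 measuring 1.40 Å at the path's start. The transition state has C3-C7 at 1.41 Å at the transition state and C9-C3 measuring 1.42 Å in the transition structure. The product has C3-C7 at 1.50 Å at the product end of the path and C9-C3 measuring 1.51 Å in the path's last minimum.

B: And the new bond?

A: The product carries C3-C5 of length 1.54 Å at the product end. The saddle point shows C3-C5 measuring 2.18 Å at the saddle. The guess of 2.30 Å for C3-C5 is 0.12 Å longer than the calculated value. The potential was trained to match ωB97M-V/def2-TZVPD. To agree with DFT on steps of this kind, the energy of the separated reactants was raised by four tenths of a kcal/mol.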